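The methoxycarbonyloxy member: `COC(=O)Oc1cccc([C:8]#[N+:2][S-:9])c1.Cl[C:7]#[CH:4]>>COC(=O)Oc1cccc(-[c:8]2[n:2][s:9][c:7](Cl)[cH:4]2)c1`

The methoxymethyl member: `COCc1cccc([C:8]#[N+:2][S-:9])c1.Cl[C:7]#[CH:4]>>COCc1cccc(-[c:8]2[n:2][s:9][c:7](Cl)[cH:4]2)c1`

Read from left to right, both reactions drawn here are of one class: each is a 1,3-dipolar cycloaddition of a nitrile sulfide to an alkyne.

What stays the same in both: the alkyne partner `[CH:4]#[C:7]Cl`, chloroacetylene, with chlorine on C7 and hydrogen on C4, and the nitrile sulfide unit, the chain C8, N2, S9. C8 has a triple bond to N2, N2 carries a formal plus charge and S9 a formal minus charge. C8 is also attached to a benzene ring in the methoxycarbonyloxy member and in the methoxymethyl member alike.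

Bonds, identical for the two members: C8-C4 forms and S9-C7 forms, one at each end of the nitrile sulfide unit and one at each end of the alkyne. Nothing is drawn as breaking. C8-N2 and C4-C7 are triple in the reactants as drawn and ring bonds in the products as drawn.

The changed group is one substituent on the benzene ring. The methoxycarbonyloxy member has a ring oxygen, then a carbonyl carbon, then a methoxy group. The methoxymethyl member has a methylene carbon on the ring, then an ether oxygen and its methyl. Each group stands meta to the ring carbon that carries the nitrile sulfide unit. It is on no atom that gains a bond and on no neighbour of one.

Each product is a chloroisothiazole, a five-membered ring of one sulfur, one nitrogen and three carbons. Chlorine is on C7, hydrogen on C4, and the substituted benzene ring on C8.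

Either member's barrier starts from the separated molecules; the geometries come from the gas phase for both media; a gap is called only where it is larger than 1.0 kcal/mol; the numbers compared are electronic energies at B3LYP-D3(BJ)/def2-SVP.

In the gas phase one finds a barrier of 7.4 kcal/mol for the methoxycarbonyloxy member and of 8.5 kcal/mol for the methoxymethyl member; between the two lies a gap of 1.1 kcal/mol, the methoxycarbonyloxy member being the lower.

The methoxycarbonyloxy member's barrier stands at 8.6 kcal/mol and the methoxymethyl member's at 9.6 kcal/mol in a conductor-like polarizable continuum model of toluene; with 1.0 kcal/mol between the two, the barriers are too close to call.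

Going from the gas phase to the conductor-like model of toluene, the barrier of the methoxycarbonyloxy member moves by +1.2 kcal/mol, that of the methoxymethyl member by +1.1 kcal/mol; the methoxymethyl member's barrier less the methoxycarbonyloxy member's makes a gap of +1.1 kcal/mol before the change and of +1.0 kcal/mol after, a move of 0.1 kcal/mol.

Among 312 counted pairs that 247 reactions of the class form, 1.2 kcal/mol is the median size of a barrier's move and 0.1 kcal/mol that of a gap's; eight of ten gaps move by 0.3 kcal/mol or less; of the 99 pairs whose gap is called in the gas phase, the order in the conductor-like model of toluene is the same in 91, the reverse in none and too close to call in 8; this pair is among those counted.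

Where a further pair of the class comes in, the gap in the gas phase stands for the gap in the conductor-like model of toluene, give or take 0.3 kcal/mol in eight cases of ten; a barrier by itself moves by 1.2 kcal/mol in the median, at least twice as far as a gap (0.1 kcal/mol); what is counted is what the change of medium does to a pair's gap, not the error of the continuum model.

Here the gap moves by 0.1 kcal/mol, which is within the allowance of 0.3 kcal/mol; the order of the two is called in the gas phase and too close to call in the conductor-like model of toluene.

How often such an estimate holds was counted on some computed cases of the class; for further cases it may hold less often.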